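`C/[N:8]=[N+:6](\C)[N-:7]C(=O)C(F)(F)F.CO[C:5]#[C:2]C`

Notes to self on this ring closure. Around the reacting atoms, as drawn: a methyl group on N8, another methyl group on N6, a trifluoroacetyl group on N7, a methoxy group on C5 and a methyl group on C2. The whole step reads `C/[N:8]=[N+:6](\C)[N-:7]C(=O)C(F)(F)F.CO[C:5]#[C:2]C>>CO[C:5]1=[C:2](C)[N:8](C)[N:6](C)[N:7]1C(=O)C(F)(F)F`.

Take the nitrogen chain in `C/[N:8]=[N+:6](\C)[N-:7]C(=O)C(F)(F)F` on its own. N8 is joined to N6 by a double bond, N6 bears the formal plus charge and N7 bears the formal minus charge, with N6-N7 drawn as a single bond. The two formal charges cancel, so the molecule is neutral overall. The carbonyl carbon of the trifluoroacetyl group sits directly on N7, and the three fluorines sit on the carbon beyond it.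

The partner, `C[C:2]#[C:5]OC`, is an alkyne with a triple bond C2-C5. The methoxy oxygen is bonded directly to C5.

Now pair the atoms up. The chain ends are N8 and N7, and the alkyne ends are C2 and C5. N8-C2 forms and N7-C5 forms, which makes two new bonds, and nothing breaks as drawn. N8-N6 drops to a single bond. C2-C5 drops to a double bond. The middle nitrogen, N6, takes part in neither new bond and keeps its methyl group.

The product, `CO[C:5]1=[C:2](C)[N:8](C)[N:6](C)[N:7]1C(=O)C(F)(F)F`, has a ring of five atoms. Going round it: C5, C2, N8, N6, N7, and back to C5. The methyl-bearing carbon C2 now sits next to the methyl-bearing N8, and the methoxy-bearing C5 sits next to N7 with its trifluoroacetyl group. As drawn, each ring nitrogen has three single bonds and no formal charge.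

At the saddle point the reacting atoms form a ring of five atoms. What remains is how high that saddle point stands.

Energies are electronic, at B3LYP-D3(BJ)/def2-SVP; the barrier is counted from the complex of the two partners; each number in a solvent rests on single points at the gas-phase geometries and is set against the gas phase; 0.5 kcal/mol or less counts as about the same.

The calculation gives this ring closure a barrier of 15.8 kcal/mol in the gas phase.

In the conductor-like model acetonitrile raises the barrier by 1.7 kcal/mol and toluene raises it by 0.9 kcal/mol.

In SMD acetonitrile raises the barrier by 1.9 kcal/mol and toluene raises it by 0.7 kcal/mol.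

Which of the two continuum models is used, the conductor-like one or SMD, moves the barrier by no more than 0.5 kcal/mol for either solvent.

The charges are IAO charges.

The labelled atoms are the nitrogens N6, N7 and N8 and the alkyne carbons C2 and C5: N8-C2 and N7-C5 form at them, N8-N6 drops to a single bond, C2-C5 drops to a double bond, and N6-N7 is drawn single on both sides.

At the transition state the labelled atoms bear 0.22 e less charge, signs aside, than at the reactant end of the path.

In every 100 steps computed alike whose labelled atoms bear over 0.10 e less charge, signs aside, at the transition state, acetonitrile in the conductor-like model lowers the barrier in 31, raises it in 34 and leaves it about the same in 35: this step belongs to the 34 with the higher barrier; in SMD acetonitrile raises this step's barrier.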